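`O=[S:5]1(=O)[CH2:6][CH:8]=[C:4](c2ncco2)[C@@H:3]1c1ccccc1>>O=[S:5]=O.c1ccc(/[CH:3]=[C:4](/c2ncco2)[CH:8]=[CH2:6])cc1`

`O=[S:5]1(=O)[CH2:6][CH:8]=[C:4](C2CC2)[C@@H:3]1c1ccccc1>>O=[S:5]=O.c1ccc(/[CH:3]=[C:4](/C2CC2)[CH:8]=[CH2:6])cc1`

The pair shown is made of two reactions of a single class: from left to right as drawn, a cheletropic loss of sulfur dioxide from a 3-sulfolene to a diene each time.

Both members start from the same kind of ring, with five atoms: one sulfur and four carbons. In ring order the atoms are S5, C6, C8, C4 and C3. S5 carries two oxygens, C6 is a methylene carbon, C8 and C4 share a double bond, and C3 bears a phenyl group. The right-hand side of each reaction holds two separate molecules: sulfur dioxide, made up of S5 and its two oxygens, and an open-chain diene with the carbon chain C6, C8, C4, C3. Both reactions make the same bond changes. C6-S5 breaks and C3-S5 breaks, so the ring is open and S5 has no bond to carbon. C6-C8 rises to a double bond, C4-C3 rises to a double bond, and C8-C4 drops to a single bond. No pair of atoms that is unbonded on the left is bonded on the right. The one group that is changed is the group on C4. The oxazol-2-yl member carries a five-membered ring with one oxygen and one nitrogen, bonded through the carbon between those two. The cyclopropyl member carries a three-membered carbon ring, bonded through one of its carbons. On the left and on the right that group is bonded to C4, which is an atom of the changing bonds C8-C4 and C4-C3 and is next to C3, one end of the broken C3-S5 bond.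

The same structures, those optimised at B3LYP-D3(BJ)/def2-SVP, are used at both levels; the reaction energies compared are electronic ones, for the gas phase; either member's reaction energy is a difference between the separate, relaxed molecules of the two sides: right-hand side less left-hand side; lower means more negative or less positive, and a lower member is named only where the two differ by more than 1.0 kcal/mol.

The oxazol-2-yl member's reaction energy at B3LYP-D3(BJ)/def2-SVP amounts to 9.2 kcal/mol, the cyclopropyl member's to 11.0 kcal/mol; the two differ by 1.8 kcal/mol, with the oxazol-2-yl member the lower.

At ωB97M-V/def2-TZVP the oxazol-2-yl member shows a reaction energy of 18.6 kcal/mol, the cyclopropyl member one of 19.2 kcal/mol: too close to call, the difference being 0.6 kcal/mol.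

The cyclopropyl member's reaction energy less the oxazol-2-yl member's equals the energy of an exchange on paper, in which the cyclopropyl member's reaction runs forwards and the oxazol-2-yl member's backwards.

The shifts from B3LYP-D3(BJ)/def2-SVP to ωB97M-V/def2-TZVP are +9.4 kcal/mol (the oxazol-2-yl member) and +8.2 kcal/mol (the cyclopropyl member): the difference goes from +1.8 kcal/mol to +0.6 kcal/mol, a change of 1.2 kcal/mol.

The count for this class covers 397 pairs built from 293 reactions: by size, reaction energies shift by 9.1 kcal/mol in the median and differences change by 0.7 kcal/mol; eight in ten differences change by no more than 1.5 kcal/mol; 300 pairs can be ranked at B3LYP-D3(BJ)/def2-SVP, and at ωB97M-V/def2-TZVP the ranking is unchanged in 269, reversed in none and lost, as too close, in 31; that count includes this pair.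

Looking ahead to the next pair of this class, no correction is applied: the difference at B3LYP-D3(BJ)/def2-SVP is taken over at ωB97M-V/def2-TZVP, and eight times out of ten that misses by 1.5 kcal/mol or less; of the 300 ranked pairs the ranking survives in 269; for a single reaction energy the median shift is 9.1 kcal/mol, two times the difference's 0.7 kcal/mol or more; what is measured is the change of level, not the error of either level.

In this pair the difference changes by 1.2 kcal/mol, within the rule's 1.5 kcal/mol; and a ranking is possible at B3LYP-D3(BJ)/def2-SVP (the oxazol-2-yl member lower) but not at ωB97M-V/def2-TZVP.

How often such an estimate holds was counted on some computed cases of the class; for further cases it may hold less often.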